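Bonds to make and break, labels as in `CC[S:9]([CH2:5][CH3:2])=[N:1]C(=O)COC(C)=O>>[CH2:2]=[CH2:5].CC[S:9][NH:1]C(=O)COC(C)=O`: H2-N1 is new on the right, H2-C2 and C5-S9 are gone. The step drawn here, read from left to right, is a syn elimination of a sulfilimine over five centres, the nitrogen taking the beta hydrogen, giving an alkene and a sulfenamide. Left side, one molecule: the sulfilimine `CC[S:9]([CH2:5][CH3:2])=[N:1]C(=O)COC(C)=O`. S9 has three neighbours as drawn: C5, the methylene carbon of one ethyl group; the methylene carbon of a second ethyl group; and N1, joined to it by a double bond. No formal charge is drawn on S9 or N1. C5 carries two hydrogens. C2 is the methyl end of that same ethyl group and carries H2 and two further hydrogens. N1 has no hydrogen on this side. Its other substituent is an acyl group: a carbonyl carbon, then a methylene, then the oxygen of an acetate ester. Right side, two molecules. Ethene, `[CH2:2]=[CH2:5]`, is built from C2 and C5, each with two hydrogens, and C2-C5 rises to a double bond. The other molecule is the sulfenamide `CC[S:9][NH:1]C(=O)COC(C)=O`. Here S9 has two neighbours, the second ethyl group and N1, joined by a single bond. N1 carries S9, the former H2 and the acyl group. A reaction energy is the difference between the separate, relaxed molecules of the two sides; electronic energies in the gas phase are used throughout; the geometries come from B3LYP-D3(BJ)/def2-SVP and stay the same at both levels. At B3LYP/def2-SVP this step's reaction energy is -4.9 kcal/mol; at B3LYP-D3(BJ)/def2-SVP it is 1.4 kcal/mol; the shift is +6.3 kcal/mol; the two levels give the reaction energy opposite signs. Among the 95 steps counted for this class, the median shift is +6.2 kcal/mol and eight of ten fall between +5.5 kcal/mol and +9.0 kcal/mol; this step, one of those counted, lies inside that span. As to a further step of the class, add 6.2 kcal/mol to the value at B3LYP/def2-SVP, and the result estimates that step's reaction energy at B3LYP-D3(BJ)/def2-SVP; 2.8 kcal/mol is the margin (how far that span reaches from its median); the margin tells how well the one level can stand in for the other in this class, not how accurate either is. Worked on this step, -4.9 kcal/mol plus 6.2 kcal/mol makes 1.3 kcal/mol; the value computed at B3LYP-D3(BJ)/def2-SVP is 1.4 kcal/mol, a gap of 0.1 kcal/mol, inside the margin; without the median shift the two values lie 6.3 kcal/mol apart.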